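What sits on or next to the reacting atoms in this reaction? Read it off the drawing: `O=c1o[cH:8][cH:7][cH:9][cH:4]1.CS[C:5](C)=[CH2:3]>>CS[C@:5]1(C)[C@H:4]2C(=O)O[C@H:8]([CH:7]=[CH:9]2)[CH2:3]1`. The step drawn here, read from left to right, is a Diels-Alder reaction of a 2-pyrone with an alkene. Take the pyrone: a six-membered ring of five carbons and one oxygen. C8 is bonded to the ring oxygen, and C4 is bonded to the ring's carbonyl carbon, so the ester group lies next to both of these reacting atoms. Each of them carries one hydrogen, and C7 and C9 link them on the other side of the ring. And the alkene? C5 carries a methyl group and a methylthio group, while C3 is a methylene end. Which bonds change? Two bonds form: C4-C5 and C8-C3. C4-C9 drops to a single bond, C7-C8 drops to a single bond and C5-C3 drops to a single bond, while C9-C7 rises to a double bond. What is new in the product? A six-membered carbon ring runs through C4, C5, C3, C8, C7 and C9, and the ester group spans C4 and C8. Each of C4 and C8 is now a bridgehead carbon, and C3 is a ring methylene. Geometries from B3LYP-D3(BJ)/def2-SVP; on them electronic energies in the gas phase, barriers from the separated molecules. The barrier of this step: 17.9 kcal/mol at M06-2X/def2-TZVP; 19.2 kcal/mol at ωB97M-V/def2-TZVP; the move, +1.3 kcal/mol. Its class, 180 steps computed alike, has a median of +0.1 kcal/mol for that change, with eight of ten from -0.3 kcal/mol to +0.4 kcal/mol: this step lies over the upper end of that span. A small median move, +0.1 kcal/mol: the allowance is what to mind; what carries over to a next step computed alike is the barrier at M06-2X/def2-TZVP plus the class's median, with an allowance of 0.4 kcal/mol, as an estimate of the barrier at ωB97M-V/def2-TZVP: the sum lay that near in eight of ten or more of the steps counted. With nothing added this step's barriers at M06-2X/def2-TZVP and at ωB97M-V/def2-TZVP lie 1.3 kcal/mol apart; once the median is added the distance is 1.2 kcal/mol (the sum: 18.0 kcal/mol): outside the allowance. None of the 180 steps counted is this step.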